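In `[CH:6]#[N+:8][CH2-:5].C/[CH:3]=[CH:1]/C>>C[C@@H:3]1[CH:6]=[N:8][CH2:5][C@H:1]1C`, C1 and C3 of the alkene each bear one methyl group and one hydrogen, and the two methyl groups stand trans across the double bond. On the other partner, C5 is a methylene carbon with a formal negative charge, bonded to N8, which has a formal positive charge; C6 bears one hydrogen and is triple-bonded to N8. The step drawn here, read from left to right, is a 1,3-dipolar cycloaddition of a nitrile ylide to an alkene. Two bonds form: C6-C3 and C5-C1. C3-C1 drops to a single bond. The carbon-nitrogen triple bond of the ylide appears as a double bond in the product, which carries no formal charges. That product is a five-membered ring of C1, C3, C6, N8 and C5, with the methyl groups on C1 and C3 trans as drawn. All barriers rest on electronic energies from B3LYP-D3(BJ)/def2-SVP; no structure was relaxed in a solvent model: each such model acts on the gas-phase geometries as they are; the zero of every barrier is the separated molecules. For this step a barrier of 7.9 kcal/mol in the gas phase stands beside one of 9.3 kcal/mol in a conductor-like polarizable continuum model of toluene: the change of medium shifts the barrier by +1.4 kcal/mol. With 166 steps of this class counted, the median of the shifts is +1.0 kcal/mol, and +0.5 kcal/mol to +1.5 kcal/mol is the span of eight in ten; this step belongs to those counted and lies within that span. For a further step that belongs to this class, the class's rule gives that step's barrier in the conductor-like model of toluene as the one in the gas phase plus 1.0 kcal/mol; the margin that goes with the estimate is 0.5 kcal/mol (so far does the span reach from its median); the margin tells how well the one medium's barrier can stand in for the other's, nothing on the continuum model's accuracy. Carried out on this step, the rule gives 7.9 kcal/mol plus 1.0 kcal/mol, that is 8.9 kcal/mol; in the conductor-like model of toluene the calculation finds 9.3 kcal/mol, a distance of 0.4 kcal/mol, inside the margin; without the 1.0 kcal/mol of the rule the gap is 1.4 kcal/mol.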